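In `[CH2:2]=[N+:5](C)[N-:9]C(=O)OC`, the nitrogen N9 carries the formal negative charge and an ester group, a methoxycarbonyl unit. Its neighbour N5 carries the formal positive charge and a methyl group, and it is doubly bonded to C2, an unsubstituted methylene end. In `[CH:1]#[C:6]c1ccccc1F`, the internal alkyne carbon C6 bears the ortho-fluorophenyl ring, while the terminal carbon C1 bears a hydrogen atom. The reaction as drawn is `COC(=O)[N-:9][N+:5](C)=[CH2:2].Fc1ccccc1[C:6]#[CH:1]>>COC(=O)[N:9]1[N:5](C)[CH2:2][C:6](c2ccccc2F)=[CH:1]1`.

As drawn, from left to right, this step is a 1,3-dipolar cycloaddition of an azomethine imine to an alkyne.

Two bonds form, C2-C6 and N9-C1. C2-N5 drops to a single bond, and C6-C1 is drawn triple in the alkyne and double in the product. The product is a five-membered ring with its two nitrogen atoms adjacent. The fluorophenyl ring stands on C6 and the ester group on N9.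

The saddle point and the minima on both sides were optimised at B3LYP-D3(BJ)/def2-SVP, and each other level discussed here is a single point on those geometries. Two questions are open. How high is the barrier at the level of the geometries? And how far does that number differ from one level to another?

Here the level is B3LYP-D3(BJ)/def2-SVP in the gas phase, energies are told in electronic energy and a barrier is measured from the separated molecules, save where something else is named. For the saddle point, the calculation finds a barrier that comes to 3.7 kcal/mol above the separated molecules, in electronic energy at B3LYP-D3(BJ)/def2-SVP in the gas phase. The step as a whole carries a -67.4 kcal/mol reaction energy between the separate, relaxed molecules of the two sides, in electronic energy at B3LYP-D3(BJ)/def2-SVP in the gas phase.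

The first single point is B3LYP/def2-SVP, which keeps the basis set and leaves out the dispersion term. This level yields a barrier that comes to 12.7 kcal/mol above the separated molecules, in electronic energy at B3LYP/def2-SVP//B3LYP-D3(BJ)/def2-SVP in the gas phase. Beside it stands a -59.7 kcal/mol reaction energy between the separate, relaxed molecules of the two sides, in electronic energy at B3LYP/def2-SVP//B3LYP-D3(BJ)/def2-SVP in the gas phase. At B3LYP-D3(BJ)/def2-SVP, in electronic energy, the D3(BJ) dispersion term lowers the barrier, counted from the separated molecules, by 9.0 kcal/mol.

The next level keeps that basis set as well and replaces the functional: ωB97X-D/def2-SVP. For the saddle point it provides a barrier that comes to 6.2 kcal/mol above the separated molecules, in electronic energy at ωB97X-D/def2-SVP//B3LYP-D3(BJ)/def2-SVP in the gas phase. The step then carries a -73.2 kcal/mol reaction energy between the separate, relaxed molecules of the two sides, in electronic energy at ωB97X-D/def2-SVP//B3LYP-D3(BJ)/def2-SVP in the gas phase. Going from B3LYP-D3(BJ)/def2-SVP to ωB97X-D/def2-SVP//B3LYP-D3(BJ)/def2-SVP, in electronic energy in the gas phase, raises the barrier, counted from the separated molecules, by 2.5 kcal/mol.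

What happens when the functional stays and the basis set is exchanged? That level is ωB97X-D/6-311+G(d,p). Its result for the saddle point is a barrier that comes to 8.6 kcal/mol above the separated molecules, in electronic energy at ωB97X-D/6-311+G(d,p)//B3LYP-D3(BJ)/def2-SVP in the gas phase. For the step as a whole there is a -65.8 kcal/mol reaction energy between the separate, relaxed molecules of the two sides, in electronic energy at ωB97X-D/6-311+G(d,p)//B3LYP-D3(BJ)/def2-SVP in the gas phase. Going from B3LYP-D3(BJ)/def2-SVP to ωB97X-D/6-311+G(d,p)//B3LYP-D3(BJ)/def2-SVP, in electronic energy in the gas phase, raises the barrier, counted from the separated molecules, by 4.9 kcal/mol.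

One further functional remains, on this same basis set: M06-2X/6-311+G(d,p). The saddle point here stands at a barrier that comes to 6.9 kcal/mol above the separated molecules, in electronic energy at M06-2X/6-311+G(d,p)//B3LYP-D3(BJ)/def2-SVP in the gas phase. The step as a whole carries a -63.8 kcal/mol reaction energy between the separate, relaxed molecules of the two sides, in electronic energy at M06-2X/6-311+G(d,p)//B3LYP-D3(BJ)/def2-SVP in the gas phase. Going from B3LYP-D3(BJ)/def2-SVP to M06-2X/6-311+G(d,p)//B3LYP-D3(BJ)/def2-SVP, in electronic energy in the gas phase, raises the barrier, counted from the separated molecules, by 3.2 kcal/mol.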